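The bonds to make and to break can be read straight off this drawing: `COC(=O)[c:3]1[n:6][n:5][cH:1][n:2][n:9]1.CC(C)[C:10]#[CH:11]>>COC(=O)[C@:3]12[N:6]=[N:5][C@H:1]([N:2]=[N:9]1)[C:10](C(C)C)=[CH:11]2`. The step drawn here, read from left to right, is a Diels-Alder reaction of an azine with an alkyne. Two bonds have to be made, C3-C11 and C1-C10, and no bond has to be broken outright. Both new bonds are carbon-carbon bonds, and each joins a ring carbon to an alkyne carbon. The molecule on the left is a six-membered ring of four nitrogens and two carbons, with a methyl ester as its one substituent. Its partner is a terminal alkyne with an isopropyl group on the inner carbon. C3 is the ring carbon that bears the ester, and C1 is the ring carbon that bears a hydrogen. C11 is the alkyne end with its hydrogen, and C10 bears the isopropyl group. The drawing pairs the ester-bearing C3 with the alkyne end C11, and the hydrogen-bearing C1 with the isopropyl-bearing C10. On the product side C3 has four single bonds, and so does C1. C11-C10 drops to a double bond. In the old ring, C3-N9, C3-N6, N2-C1 and N5-C1 each drop to a single bond, while N9-N2 and N6-N5 each rise to a double bond. The product is one bicyclic molecule with C3 and C1 as its bridgeheads, linked by three two-atom bridges: N6 and N5, N9 and N2, C11 and C10. Throughout this class two molecules become one; each reaction energy is the difference between the separate, relaxed molecules of the two sides: what the product side has, less what the reactant side has; the level is B3LYP-D3(BJ)/def2-SVP in the gas phase, for geometries and harmonic frequencies too; 298.15 K, every species an ideal gas at 1 atm; the entropy term means minus the temperature times the entropy of the product side less that of the reactant side, so lost entropy shows as a plus. The electronic reaction energy of this step, -45.4 kcal/mol, becomes -27.6 kcal/mol in free energy: the correction amounts to +17.8 kcal/mol. Two molecules end as one, so free motion has turned into vibration: the entropy term alone comes to +15.7 kcal/mol; the remaining +2.1 kcal/mol of the correction comes from zero-point energy and thermal enthalpy. Taking every class together, over 30,148 computed steps in which two molecules become one, none larger than 28 non-hydrogen atoms, the corrections centre on a median of +18.1 kcal/mol, with four in five between +16.0 kcal/mol and +19.8 kcal/mol; for a similar step of a class not counted here the rule by the count of molecules says: add 18.1 kcal/mol to its electronic reaction energy; margin 2.1 kcal/mol. The margin is too narrow for some kinds of joining, though, whose correction is only about 15 kcal/mol. Taken by itself, this class has 182 counted steps with a median correction of +17.7 kcal/mol, and +15.7 kcal/mol to +19.3 kcal/mol holds four in five; this step lies inside that range. The reaction energy in free energy of a further step of this class is estimated as its electronic reaction energy plus 17.7 kcal/mol, the margin being 2.0 kcal/mol (how far that range reaches from its median: at least four in five of the counted steps stay within that margin); the margins told here describe the correction's spread, not the reaction energy's accuracy. This step by the count of molecules: -27.3 kcal/mol, against -27.6 kcal/mol from the calculation, a gap of 0.3 kcal/mol, inside the count's margin of 2.1 kcal/mol. Worked with the class's median, -45.4 kcal/mol plus 17.7 kcal/mol comes to -27.7 kcal/mol, which lies 0.1 kcal/mol from the computed -27.6 kcal/mol, inside the class's margin of 2.0 kcal/mol; here the class's rule comes nearer.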